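Here is today's step, and keep your eye on the labels: `C[CH:9]([C:4](=O)O)[NH:2]/[N:5]=[N:3]\[H]>>C[CH2:9][NH:2][C:4](=O)O.[N:3]#[N:5]`.

The forecaster pictured a single event on seeing it: a shift of the carboxyl group from C9 to N2, a transfer of H3 from N3 to C9 and a loss of dinitrogen.

Now check the drawn structures yourself. On the left, C9 carries a methyl group, the carboxyl carbon C4 and N2. N2 is bonded to N5, N5 is doubly bonded to N3, and N3 holds H3. On the right, C4 sits on N2, the former H3 sits on C9, and N3 and N5 have left as dinitrogen. So C9-H3 and N2-C4 form, while N3-H3, N2-N5 and C9-C4 break, and the double bond N5-N3 becomes the triple bond of dinitrogen.

What should all this cost? The forecaster reasoned that C4 would have to bridge C9 and N2 in a three-centre arrangement. It argued that a carboxyl group should migrate poorly because its carbon would offer no lone pair to support such a bridge. The forecaster assumed that H3 arriving at C9 would help the shift. It judged that coordinating all three events in one transition state would be costly, and that the nitrogen chain would lose conjugation. The forecaster guessed one firm figure for that cost.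

And the geometry? The forecaster pictured C4 sitting roughly symmetrically between C9 and N2. It expected C9-C4 to be stretched beyond a normal single bond and N2-C4 to be a long partial bond, with one common length for the two. The forecaster judged that the heavy atoms would be midway through their reorganisation. It concluded that the transition state would be central.

Now open the calculation. Energies are given in electronic energy at B3LYP-D3(BJ)/def2-SVP in the gas phase, unless something else is named, and a barrier is counted from the minimum at the reactant end of the path. For the step as a whole, the calculation gives a reaction energy in electronic energy between the minima at the two ends of the path at B3LYP-D3(BJ)/def2-SVP in the gas phase that comes to -66.6 kcal/mol. How high is the climb on the way? The computed path has a barrier of 58.9 kcal/mol in electronic energy above the minimum at the reactant end of the path at B3LYP-D3(BJ)/def2-SVP in the gas phase. The blind forecast of 48.0 kcal/mol for the barrier in electronic energy above the minimum at the reactant end of the path at B3LYP-D3(BJ)/def2-SVP in the gas phase lies 10.9 kcal/mol under the calculated value.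

Look next at the saddle point itself. It carries a single imaginary frequency of 820i cm-1, and C9-H3 makes up 55% of the stretching of the several forming and breaking bonds in the imaginary mode.

Follow the carboxyl carbon away from C9. You start from C9-C4 at 1.52 Å at the reactant end of the path. The optimised structure has C9-C4 at 1.67 Å at the transition state. The forecast of 1.95 Å for C9-C4 is 0.28 Å longer than the calculated value.

Where is C4 heading? Its destination is N2-C4 at 1.36 Å at the product end of the path, and the optimised structure has N2-C4 at 1.63 Å at the transition state. The forecast of 1.95 Å for N2-C4 is 0.32 Å longer than the calculated value.

What of the nitrogen chain? You begin from N2-N5 at 1.34 Å at the reactant end of the path and reach N2-N5 at 2.03 Å at the transition state. The hydrogen comes next. H3 starts with N3-H3 at 1.04 Å at the reactant end of the path and stands at N3-H3 at 1.12 Å at the transition state. Its new partner shows C9-H3 at 1.79 Å, and the product carries C9-H3 at 1.10 Å at the product end of the path. Along the path N3-H3 and C9-H3 change together. Along the path N2-N5 changes before N3-H3.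

Turn from lengths to electrons. For this part, charges are IAO charges and bond orders are Wiberg bond orders in the IAO basis. The calculation has -0.34 e on N3 at the reactant end of the path and then -0.11 e on N3 at the transition state. Its neighbour across the chain, N2, has -0.24 e on N2 at the reactant end of the path and then -0.35 e on N2 at the transition state.

How far has each bond come? The departing dinitrogen unit shows an N5-N3 bond order of 2.36. Among the bonds that form, C9-H3 has covered 14% of the way to its product bond order, and N2-C4 has covered 50% of the way to its product bond order. Among the bonds that break, N3-H3 has covered 23% of the way to its product bond order, and C9-C4 has covered 37% of the way to its product bond order. For the nitrogen chain, N2-N5 has covered 68% of the way to its product bond order. Across the whole set, the several forming and breaking bonds have made 38% of their change in bond order on average.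

The look of the saddle point, then. The blind forecast that the transition state would be central does not hold: this is an early transition state.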